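Read as drawn, `O=Cc1ccc[n:9][c:8]1[N:4]=[N+:7]=[N-:2]>>O=Cc1ccc[n:9]2[n:2][n:7][n:4][c:8]12` places an azide group on C8 of a pyridine ring, with the ring nitrogen N9 on one side of C8 and, on the other, a ring carbon that carries a formyl group. The step drawn here, read from left to right, is an azide-tetrazole ring closure. N9 bears no substituent in the reactant: it is bonded to C8 and to a ring carbon that carries hydrogen. The azide group is a chain of three nitrogens, with N4 bonded to C8, N7 in the centre with a formal positive charge, and N2 at the end with a formal negative charge. In the product the bond N9-N2 forms, which closes a five-membered ring of four nitrogens and one carbon, fused to the six-membered ring at C8 and N9. With the bonds of the product written out as localised, C8-N4 rises to a double bond. The product as drawn carries no formal charges, and N9 is bonded to three atoms. A barrier is counted from the reactant at its lowest located minimum; one level serves throughout, B3LYP-D3(BJ)/def2-SVP, and the energies are electronic; a solvent model enters by single points alone, on the geometries optimised in the gas phase. This step has a barrier of 20.4 kcal/mol in the gas phase and one of 19.8 kcal/mol in a conductor-like polarizable continuum model of toluene, and the shift is -0.6 kcal/mol. Among the steps counted for the class, 414 in all, the barrier shifts by a median of -0.6 kcal/mol, in eight of ten steps by -0.9 kcal/mol to -0.2 kcal/mol; this step belongs to those counted and lies within that span. If a further step of this class is in question, take 0.6 kcal/mol off the value in the gas phase, and the result estimates that step's barrier in the conductor-like model of toluene, plus or minus 0.4 kcal/mol, the span's greatest distance from the median; the margin is on the shift alone, not on how true the continuum model is; with 0.4 kcal/mol of margin on 0.6 kcal/mol, eight cases of ten share the sign of the shift, while its size runs from -0.9 kcal/mol to -0.2 kcal/mol. Put to this step, the rule gives 20.4 kcal/mol less 0.6 kcal/mol, or 19.8 kcal/mol: to the tenth the barrier computed in the conductor-like model of toluene; the barrier in the gas phase, left as it is, lies 0.6 kcal/mol from the value computed in the conductor-like model of toluene.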